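`COc1ccc(/[CH:2]=[CH:1]/[CH2:9][B:5](Cl)Cl)cc1`

Boron B5 carries two chlorine atoms and is bound to the methylene end C9. C1 stands in the middle of the chain. C2, at the far end, bears an aryl ring with a methoxy group para to the chain. The reaction as drawn is `COc1ccc(/[CH:2]=[CH:1]/[CH2:9][B:5](Cl)Cl)cc1>>COc1ccc([C@@H:2]([CH:1]=[CH2:9])[B:5](Cl)Cl)cc1`.

As drawn, from left to right, this step is a 1,3-borotropic shift of an allylboron compound.

The bond B5-C9 breaks and B5-C2 forms. C1-C2 drops to a single bond, and C9-C1 rises to a double bond.

How hard should this move be? The forecaster reasoned that the two chlorine atoms would donate lone-pair density into the empty boron orbital and should make the bridging arrangement costlier. It reasoned that the methoxy-bearing ring should ease that cost by carrying positive character at C2.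

Which end should lie lower? The forecaster reasoned that the conjugation of the double bond with the ring would be lost in the terminal vinyl product. It expected the secondary carbon-boron bond to be slightly weaker as well. The forecaster concluded that the balance should favour the reactant.

How high is the saddle point? Energies are given in electronic energy at ωB97M-V/def2-TZVP//B3LYP-D3(BJ)/def2-SVP in the gas phase, unless something else is named, and a barrier is counted from the reactant at its lowest located minimum. The calculation arrives at a barrier of 22.5 kcal/mol in electronic energy above the reactant at its lowest located minimum at ωB97M-V/def2-TZVP//B3LYP-D3(BJ)/def2-SVP in the gas phase. The blind forecast of 22.0 kcal/mol for the barrier in electronic energy above the reactant at its lowest located minimum at ωB97M-V/def2-TZVP//B3LYP-D3(BJ)/def2-SVP in the gas phase was 0.5 kcal/mol too low, which counts as a hit.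

What happens beyond the bare electronic energy? Zero-point energy is the vibrational energy that a molecule keeps even at absolute zero. Including it, the step has a barrier of 22.0 kcal/mol in electronic energy with zero-point energy above the reactant at its lowest located minimum at ωB97M-V/def2-TZVP//B3LYP-D3(BJ)/def2-SVP in the gas phase. The next kind of energy brings a barrier of 21.5 kcal/mol in enthalpy above the reactant at its lowest located minimum at ωB97M-V/def2-TZVP//B3LYP-D3(BJ)/def2-SVP in the gas phase. The harmonic treatment gives a barrier of 24.3 kcal/mol in free energy (harmonic, 1 M) above the reactant at its lowest located minimum at ωB97M-V/def2-TZVP//B3LYP-D3(BJ)/def2-SVP in the gas phase. The low-mode treatment then gives a barrier of 23.2 kcal/mol in free energy (low modes after Grimme, 1 M) above the reactant at its lowest located minimum at ωB97M-V/def2-TZVP//B3LYP-D3(BJ)/def2-SVP in the gas phase.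

What does the method do when the geometries stay fixed? The barrier in electronic energy above the reactant at its lowest located minimum in the gas phase, always with the saddle point and the minima on both sides as optimised at B3LYP-D3(BJ)/def2-SVP, comes to 26.3 kcal/mol at B3LYP-D3(BJ)/def2-SVP, 28.5 kcal/mol at B3LYP/6-31G(d), 20.9 kcal/mol at PBE0-D3(BJ)/def2-SVP, 24.0 kcal/mol at ωB97X-D/6-311+G(d,p) and 22.5 kcal/mol at ωB97M-V/def2-TZVP.

What does one such change look like on its own? In electronic energy in the gas phase, the change from B3LYP-D3(BJ)/def2-SVP to PBE0-D3(BJ)/def2-SVP//B3LYP-D3(BJ)/def2-SVP lowers the barrier, counted from the reactant at its lowest located minimum, by 5.4 kcal/mol.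

What does a surrounding continuum do? Going from the gas phase to a conductor-like polarizable continuum model of acetonitrile at B3LYP-D3(BJ)/def2-SVP, in electronic energy, lowers the barrier, counted from the reactant at its lowest located minimum, by 2.8 kcal/mol. Next, going from the gas phase to a conductor-like polarizable continuum model of toluene at B3LYP-D3(BJ)/def2-SVP, in electronic energy, lowers the barrier, counted from the reactant at its lowest located minimum, by 1.5 kcal/mol.

Where does the step lead? The step ends with a reaction energy in electronic energy between the minima at the two ends of the path at ωB97M-V/def2-TZVP//B3LYP-D3(BJ)/def2-SVP in the gas phase that comes to 4.5 kcal/mol. The blind forecast of 4.0 kcal/mol for the reaction energy in electronic energy between the separate, relaxed molecules of the two sides at ωB97M-V/def2-TZVP//B3LYP-D3(BJ)/def2-SVP in the gas phase was 0.6 kcal/mol too low, which counts as a hit.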